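`C[S@@:1](=[O:7])[CH2:5]/[CH:6]=[CH:2]/c1cccc(Cl)c1`

The bonds of this step change in a ring of five atoms at the saddle point, S1, O7, C2, C6 and C5, and the reaction as drawn is `C[S@@:1](=[O:7])[CH2:5]/[CH:6]=[CH:2]/c1cccc(Cl)c1>>C[S:1][O:7][C@H:2](c1cccc(Cl)c1)[CH:6]=[CH2:5]`. In the reactant, S1 carries a methyl group and the doubly bonded O7, and it is joined to C5, the methylene end of a chain whose double bond runs from C6 to C2. C2 bears the benzene ring with its chlorine. In the product, O7 stands between S1 and C2, and C5 is the terminal carbon of a double bond to C6.

What has to change? C2-O7 forms and C5-S1 breaks. C6-C5 rises to a double bond, C2-C6 drops to a single bond, and S1-O7 drops to a single bond. The step drawn here, read from left to right, is a [2,3]-sigmatropic rearrangement of an allylic sulfoxide or selenoxide (the Mislow-Evans type).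

What has to be known about the structures themselves? The saddle point and the minima on both sides were optimised at B3LYP-D3(BJ)/def2-SVP in gas phase, and every other level named here is a single point on those geometries. Two questions stay open. How high is the barrier, and which sign does the reaction energy carry? And how far do those numbers differ from level to level?

Unless something else is named, barriers are counted from the reactant at its lowest located minimum and given in electronic energy, in the gas phase, at B3LYP-D3(BJ)/def2-SVP. The calculation gives a 13.6 kcal/mol barrier in electronic energy above the reactant at its lowest located minimum at B3LYP-D3(BJ)/def2-SVP in the gas phase. For the two ends of the step, it finds a reaction energy of -5.8 kcal/mol in electronic energy between the reactant and the product, each at its lowest located minimum at B3LYP-D3(BJ)/def2-SVP in the gas phase.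

Now a different functional and basis set: what does M06-2X/6-31G(d) say about the same structures? This single point yields a 21.6 kcal/mol barrier in electronic energy above the reactant at its lowest located minimum at M06-2X/6-31G(d)//B3LYP-D3(BJ)/def2-SVP in the gas phase. Its figure for the two ends is a reaction energy of -8.5 kcal/mol in electronic energy between the reactant and the product, each at its lowest located minimum at M06-2X/6-31G(d)//B3LYP-D3(BJ)/def2-SVP in the gas phase. How large is the shift? With B3LYP-D3(BJ)/def2-SVP as the reference, M06-2X/6-31G(d)//B3LYP-D3(BJ)/def2-SVP gives a barrier, counted from the reactant at its lowest located minimum, that is 8.0 kcal/mol higher, in electronic energy in the gas phase.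

Next only the basis set changes: what comes out of M06-2X/def2-TZVP? This single point returns a 26.2 kcal/mol barrier in electronic energy above the reactant at its lowest located minimum at M06-2X/def2-TZVP//B3LYP-D3(BJ)/def2-SVP in the gas phase. The two ends come out with a reaction energy of 1.4 kcal/mol in electronic energy between the reactant and the product, each at its lowest located minimum at M06-2X/def2-TZVP//B3LYP-D3(BJ)/def2-SVP in the gas phase. And the shift? With B3LYP-D3(BJ)/def2-SVP as the reference, M06-2X/def2-TZVP//B3LYP-D3(BJ)/def2-SVP gives a barrier, counted from the reactant at its lowest located minimum, that is 12.6 kcal/mol higher, in electronic energy in the gas phase.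

Last, the basis set stays and the functional changes: what of ωB97X-D/def2-TZVP? Here the saddle point comes with a 27.3 kcal/mol barrier in electronic energy above the reactant at its lowest located minimum at ωB97X-D/def2-TZVP//B3LYP-D3(BJ)/def2-SVP in the gas phase. The two ends carry a reaction energy of 4.7 kcal/mol in electronic energy between the reactant and the product, each at its lowest located minimum at ωB97X-D/def2-TZVP//B3LYP-D3(BJ)/def2-SVP in the gas phase. One check remains, the shift. With B3LYP-D3(BJ)/def2-SVP as the reference, ωB97X-D/def2-TZVP//B3LYP-D3(BJ)/def2-SVP gives a barrier, counted from the reactant at its lowest located minimum, that is 13.7 kcal/mol higher, in electronic energy in the gas phase.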